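`C[CH2:1][NH:8][CH:6](O)[CH3:9]`

The bonds of this step change in a ring of five reacting atoms at the saddle point, namely H1, C1, N8, C6 and C9: `C[CH2:1][NH:8][CH:6](O)[CH3:9]>>C/[CH:1]=[NH+:8]/[CH-:6]O.[CH4:9]`. A carbon-hydrogen bond forms, a carbon-carbon bond breaks, a carbon-hydrogen bond breaks and a carbon-nitrogen single bond becomes a double bond: this pattern the step shares with the other members of its class, steps that start from one molecule, all from two public data sets, all recomputed at one level. For the class it counts which bonds change and which of them share an atom, nothing else in the molecule; no member has more than 10 non-hydrogen atoms. The reactant `C[CH2:1][NH:8][CH:6]([CH3:9])O` is a neutral secondary amine. Its nitrogen, N8, bears one hydrogen and two carbon substituents. The first is an ethyl group joined through C1, which carries H1, another hydrogen and a methyl group. The second is joined through C6, which carries a hydroxyl group, one hydrogen and the methyl carbon C9, and C9 bears three hydrogens. In this step the C6-C9 bond breaks, the C1-H1 bond breaks, and the new C9-H1 bond forms. C9 and H1 thereby make up methane, `C`, a separate molecule, so one molecule gives two. The other product is `C/[CH:1]=[NH+:8]/[CH-:6]O`, in which C1-N8 rises to a double bond. C1 now bears one hydrogen and the methyl group. N8 bears a formal positive charge, and C6 bears a formal negative charge beside its hydroxyl group and hydrogen. In this class one molecule passes through the saddle point; level, geometries and harmonic frequencies: B3LYP-D3(BJ)/def2-SVP, gas phase; both barriers count from the minimum at the reactant end of the path. To the electronic barrier is added the change in zero-point energy, the energy that a molecule's vibrations keep even at absolute zero. With zero-point energy the barrier of this step reads 75.3 kcal/mol, in electronic energy 81.9 kcal/mol: they differ by the correction, -6.6 kcal/mol. The class is counted over 69 steps: their median correction is -5.8 kcal/mol, and four in five of them fall between -6.5 kcal/mol and -4.4 kcal/mol; the step told here lies under that range. Taking 5.8 kcal/mol off the electronic barrier of each of these steps gave the one with zero-point energy to within 1.4 kcal/mol in at least four cases in five: the margin to keep. For this step the median correction gives 76.1 kcal/mol, the computed barrier 75.3 kcal/mol: a gap of 0.8 kcal/mol, inside the margin; the margin is the longer of that range's two sides from the median, so a step beyond the end nearer the median can still lie inside it. With the geometries unchanged, a better level, ωB97M-V/def2-TZVP, gives this step an electronic barrier of 90.6 kcal/mol.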